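Look with me at the bonds that change. The reactant `Cc1[nH]nc(N)c1O` is a ring of five atoms: two neighbouring nitrogens and three carbons. With labels it reads `C[c:9]1[nH][n:2][c:6](N)[c:8]1O`. C9 bears the methyl group, C8 the hydroxyl group, C6 the amino group, and N2 is the ring nitrogen that bears no hydrogen. In the product, `C[C:9]12N[N:2]1[C:6](N)=[C:8]2O`, you find one bond that was absent at the start. Which one? C9-N2 forms, across the ring. What does that do to the skeleton? C9 and N2 were both already joined to the nitrogen that carries a hydrogen, so a ring of three atoms closes, and beside it stands a ring of four: C9, N2, C6 and C8. In the drawing of the product, C8-C6 is a double bond, while C8-C9 and C6-N2 are single bonds. Nothing breaks.

Now ask yourself: which other reactions change the same bonds, and what do they have to offer you?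

The class is defined by the bonds that form and change their bond order (C9-N2 forms, and C8-C9 and C8-C6 and C6-N2 change their bond order), by one reactant molecule and by the RGD1 data set, computed anew at B3LYP-D3(BJ)/def2-SVP; nothing else is shared by rule. The numbers of the class are counted over the 43 reactions of this class from the RGD1 data set that we have computed anew, each with a path of our own that joins its two ends.

Before you lean on such a collection, you want to know how close it comes to its own members. You will need a convention for energies here: energies are given in electronic energy at ωB97M-V/def2-TZVP//B3LYP-D3(BJ)/def2-SVP in the gas phase, unless something else is named, and a barrier is counted from the minimum at the reactant end of the path. The test over the members yields a mean absolute error of 6.6 kcal/mol for the card's own estimate of the barrier in electronic energy (the median of the other members), each member left out in turn. How often does it land close? The count says that for 23% of the members the left-out estimate lies within two kcal/mol of the calculated barrier.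

With that in mind, take the anchor. The collection has a median barrier of the class of 95.5 kcal/mol in electronic energy above the minimum at the reactant end of the path. How wide is the spread around it? At one end stands a 10th-percentile barrier of the class of 81.3 kcal/mol, and at the other a 90th-percentile barrier of the class of 104.3 kcal/mol.

What does this say about our own molecule? Here is the outcome: the class card's estimate of 95.4 kcal/mol for the barrier in electronic energy above the minimum at the reactant end of the path at ωB97M-V/def2-TZVP//B3LYP-D3(BJ)/def2-SVP in the gas phase, made without this reaction, came out 2.7 kcal/mol too low.

Now the case itself. For the closure of C9-N2 in our reactant the calculation finds a 98.1 kcal/mol barrier in electronic energy above the minimum at the reactant end of the path at ωB97M-V/def2-TZVP//B3LYP-D3(BJ)/def2-SVP in the gas phase. And where does the path end? The bicyclic product comes with a reaction energy of 73.3 kcal/mol in electronic energy between the minima at the two ends of the path at ωB97M-V/def2-TZVP//B3LYP-D3(BJ)/def2-SVP in the gas phase. As for the place of the saddle point along the path, the transition state is early.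

The lengths are left. How close have C9 and N2 come when the top is reached? Over the collection you find a median C9-N2 length of 1.88 Å at the transition states of the class, along with a 90th-percentile C9-N2 length of 1.91 Å. The optimised saddle point of our reaction, where the reacting atoms C9 and N2 form a ring of three atoms with the bridging nitrogen, has C9-N2 at 1.88 Å at the transition state. And the distance foretold from the other members? For that one, the class card's estimate of 1.88 Å for C9-N2 at the transition state, made without this reaction, came out exactly right.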